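Exam question: which bonds change in `CC(=O)[CH:6]=[N+:9]=[N-:5].C1CC[C:8](=[S:3])C1>>CC(=O)[C@H:6]1[N:9]=[N:5][C:8]2(CCCC2)[S:3]1`, and how high is the barrier of this step?

In `CC(=O)[CH:6]=[N+:9]=[N-:5]`, a diazo compound, C6 bears an acetyl group and one hydrogen and is double-bonded to N9; N9 carries the formal positive charge and N5, the terminal nitrogen, carries the formal negative charge. In `C1CC[C:8](=[S:3])C1`, a thioketone, C8 is a member of a five-membered carbon ring and is double-bonded to S3. The step drawn here, read from left to right, is a 1,3-dipolar cycloaddition of a diazo compound to a thiocarbonyl group.

Two bonds form: C6-S3 joins the diazo carbon to sulfur, and N5-C8 joins the terminal nitrogen to the thiocarbonyl carbon. C6-N9 drops to a single bond, and S3-C8 drops to a single bond. The product `CC(=O)[C@H:6]1[N:9]=[N:5][C:8]2(CCCC2)[S:3]1` has a new ring made of C6, N9, N5, C8 and S3, and it carries no formal charges. This new ring shares C8 with the carbon ring: C8 now bears S3, N5 and two ring carbons, and C6 bears the acetyl group, one hydrogen, N9 and S3.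

In this class two molecules meet at the saddle point; level, geometries and harmonic frequencies: B3LYP-D3(BJ)/def2-SVP, gas phase; both barriers count from the separated molecules. A barrier with zero-point energy is the electronic barrier plus the change in the energy that vibrations retain at absolute zero. This step has an electronic barrier of 7.0 kcal/mol; with zero-point energy it stands at 8.4 kcal/mol: a correction of +1.4 kcal/mol. Four in five of 44 counted steps of the class show a correction from +1.0 kcal/mol to +1.8 kcal/mol, median +1.4 kcal/mol; this step's correction lies inside that range. With 1.4 kcal/mol added, the electronic barrier met the barrier with zero-point energy within 0.4 kcal/mol in at least four of five counted steps; the same serves for a further step of the class. On this step the rule predicts 8.4 kcal/mol, the calculation finds 8.4 kcal/mol, 0.0 kcal/mol away, inside the margin.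

How often such an estimate holds was counted on some computed cases of the class; for further cases it may hold less often.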